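`CC(C)(C)[C@@:3]1(C)[CH:6]=[CH:9][CH2:5][S:2]1(=O)=O>>CC(C)(C)/[C:3](C)=[CH:6]/[CH:9]=[CH2:5].O=[S:2]=O`

`CC(C)C[C@@:3]1(C)[CH:6]=[CH:9][CH2:5][S:2]1(=O)=O>>CC(C)C/[C:3](C)=[CH:6]/[CH:9]=[CH2:5].O=[S:2]=O`

As drawn, from left to right, either reaction is a cheletropic loss of sulfur dioxide from a 3-sulfolene to a diene.

Same in both: the reactant is a five-membered ring containing one sulfur, which carries two oxygens, and one carbon-carbon double bond. Going round the ring: S2, C3, C6, C9, C5, back to S2. C6-C9 is the ring double bond, C5 is a methylene, and C3 has no hydrogen: it carries a methyl group and one further alkyl group. Two bonds break, C3-S2 and C5-S2, so S2 leaves with its two oxygens as sulfur dioxide. As drawn, C3-C6 rises to a double bond, C9-C5 rises to a double bond, and C6-C9 drops to a single bond. The other product is an open-chain diene with C5 as its methylene end and C3 as its other end, still carrying both groups.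

The one change is that further alkyl group. The tert-butyl member has a tert-butyl group on C3, joined through a quaternary carbon; the isobutyl member has an isobutyl group there, joined through a methylene carbon. Either way, the group sits directly on a reacting atom: C3 loses its bond to S2.

Every barrier below is an electronic energy in the gas phase; the energies at both levels rest on the geometries optimised at B3LYP-D3(BJ)/def2-SVP; gaps of 1.0 kcal/mol or less are left uncalled; both members' barriers are counted from the reactant at its lowest located minimum. At M06-2X/def2-TZVP one finds a barrier of 30.9 kcal/mol for the tert-butyl member and of 34.0 kcal/mol for the isobutyl member; between the two lies a gap of 3.1 kcal/mol, the tert-butyl member being the lower. The barriers at ωB97M-V/def2-TZVP are 33.1 kcal/mol for the tert-butyl member and 36.0 kcal/mol for the isobutyl member, a gap of 2.9 kcal/mol with the tert-butyl member as the lower. With the change of level the tert-butyl member's barrier moves by +2.2 kcal/mol and the isobutyl member's by +2.0 kcal/mol; the gap, the isobutyl member's barrier less the tert-butyl member's, goes from +3.1 kcal/mol to +2.9 kcal/mol: a move of 0.2 kcal/mol. Across 397 counted pairs of 293 reactions in this class, by size, the median move is 2.1 kcal/mol for a barrier and 0.2 kcal/mol for a gap, and eight gaps of ten move by 0.4 kcal/mol or less; among the 240 pairs with a called gap at M06-2X/def2-TZVP the order is the same at ωB97M-V/def2-TZVP for 227, the other way round for none and too close to call for 13; this pair is one of those counted. As for a further pair of this class, the estimate of the gap at ωB97M-V/def2-TZVP is the gap at M06-2X/def2-TZVP, to within 0.4 kcal/mol in eight cases of ten; a single barrier is another matter: its median move, 2.1 kcal/mol, is at least twice the gap's, 0.2 kcal/mol; the 0.4 kcal/mol comes from the spread of the gaps' moves and says nothing of the error of either level. For this pair the gap's move is 0.2 kcal/mol: within the 0.4 kcal/mol that covers eight cases of ten; the pair's order holds: the tert-butyl member has the lower barrier at M06-2X/def2-TZVP and at ωB97M-V/def2-TZVP.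

How often such an estimate holds was counted on some computed cases of the class; for further cases it may hold less often.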